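`O=C[C@H]1[C@H](c2ccco2)[C@H:4]2[C:5](=O)[O:8][C@@H:1]1[CH:9]=[CH:2]2>>O=[C:5]=[O:8].O=C[C@H]1[C@H](c2ccco2)[CH:4]=[CH:2][CH:9]=[CH:1]1`

`CC[C@H]1[C@H](C=O)[C@H:1]2[CH:9]=[CH:2][C@@H:4]1[C:5](=O)[O:8]2>>O=[C:5]=[O:8].CC[C@H]1[C@H](C=O)[CH:1]=[CH:9][CH:2]=[CH:4]1`

The two reactions shown share their class: either one, taken from left to right as drawn, is a retro-Diels-Alder loss of carbon dioxide from the bicyclic adduct of a 2-pyrone and an alkene.

Same in the 2-furyl member and the ethyl member: the labelled atoms C1, C2, C4, C5, O8 and C9, linked the same way, and a formyl group on the ring carbon bonded to C1. Left-hand side, for each member: one bicyclic lactone. A six-membered carbocycle holds one double bond, and a two-atom bridge, a carbonyl carbon plus a ring oxygen, joins two of its carbons. In labels, the bridge is C5 and O8, with C5 bonded to C4 and O8 bonded to C1, and the ring double bond is C2-C9. Right-hand side, for each member: two molecules, carbon dioxide and a six-membered carbocycle with two double bonds. Two bonds of the left-hand side are gone on the right: C4-C5 and C1-O8. C4-C2 rises to a double bond, C9-C1 rises to a double bond, and C2-C9 drops to a single bond. O8-C5 rises to a double bond, and C5 with its two oxygens is the carbon dioxide. The one changed group: the 2-furyl member carries a 2-furyl group where the ethyl member carries an ethyl group. On both sides of each reaction it sits next to an atom whose bonds change: on the ring carbon bonded to C4.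

The reaction energies compared are electronic ones, for the gas phase; one definition serves both members: right-hand side less left-hand side, taken between the separate, relaxed molecules of the two sides; the four numbers rest on the structures optimised at B3LYP-D3(BJ)/def2-SVP; lower means further towards the negative; at 1.0 kcal/mol or less apart, two reaction energies are too close to call. The 2-furyl member has a reaction energy of -3.9 kcal/mol at B3LYP-D3(BJ)/def2-SVP, the ethyl member one of -3.2 kcal/mol; the two differ by 0.7 kcal/mol: too close to call. For the reaction energy at B3LYP-D3(BJ)/def2-TZVP the calculation returns -10.8 kcal/mol for the 2-furyl member and -9.7 kcal/mol for the ethyl member, so that the 2-furyl member lies 1.1 kcal/mol lower. The difference, the ethyl member's reaction energy less the 2-furyl member's, is itself a reaction energy: that of a formal exchange, the ethyl member's reaction run forwards and the 2-furyl member's run backwards. The step from B3LYP-D3(BJ)/def2-SVP to B3LYP-D3(BJ)/def2-TZVP changes the reaction energy of the 2-furyl member by -6.9 kcal/mol and that of the ethyl member by -6.5 kcal/mol; with its sign, the difference is +0.7 kcal/mol before and +1.1 kcal/mol after the change, 0.4 kcal/mol apart. From 117 reactions of this class 115 pairs were formed and counted: by size, reaction energies shift by 6.5 kcal/mol in the median and differences change by 0.2 kcal/mol; eight in ten differences change by no more than 0.5 kcal/mol; a lower member is named at B3LYP-D3(BJ)/def2-SVP in 53 pairs; at B3LYP-D3(BJ)/def2-TZVP that member stays lower in 50, gives way in none, and the call is too close in 3; the pairs counted for the class include this pair. If a further pair from the class is to be judged, the difference at B3LYP-D3(BJ)/def2-SVP is kept as the estimate at B3LYP-D3(BJ)/def2-TZVP, with 0.5 kcal/mol either way covering eight cases out of ten; the lower member stays the lower in 50 of 53 pairs that can be ranked; a difference changes by 0.2 kcal/mol in the median, a reaction energy on its own shifts by 6.5 kcal/mol: at least twice as much; the accuracy of either level is not what these counts test. This pair's own difference changes by 0.4 kcal/mol between the two settings, within the rule's 0.5 kcal/mol; the call is too close at B3LYP-D3(BJ)/def2-SVP; at B3LYP-D3(BJ)/def2-TZVP the lower reaction energy belongs to the 2-furyl member.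

How often such an estimate holds was counted on some computed cases of the class; for further cases it may hold less often.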